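I start with the drawn reactant, `C=C[CH2:9][CH2:8][N+:4](C)(C)[O-:2]`. N4 carries a formal positive charge, two methyl groups, the oxide O2 and the methylene C8. C8 is joined to C9. C9 bears H9 and a vinyl group. O2 carries the formal negative charge.

What has to happen? The products are `C=C[CH:9]=[CH2:8]` and `C[N:4](C)[OH:2]`. H9-O2 forms. H9-C9 breaks. C8-N4 breaks. C9-C8 rises to a double bond. I commit to that list and go on.

Now what one would expect from the drawing alone. The forecaster reasoned that O2 would pull H9 off C9 while the nitrogen departs in the same event. It reasoned that H9 is allylic, so that negative character building on C9 would spread into the vinyl group. It also expected the new double bond to end up conjugated. The forecaster concluded that both effects should bring the barrier below that of a plain alkyl amine oxide. The forecaster thought the oxide basic and well placed, so it expected the hydrogen transfer to run further than the loss of nitrogen. It pictured a stretched new bond to oxygen and a stretched bond to nitrogen at the top.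

Now the saddle point itself. How are the four atoms of the eliminating unit arranged? The optimised structure has an angle H9-C9-C8-N4 of 2° at the transition state. How long are the reacting bonds? I find 1.27 Å for H9-O2 and 1.35 Å for H9-C9 and 1.94 Å for C8-N4 at the transition state. On the bond to oxygen, the forecast of 1.25 Å for H9-O2 is 0.02 Å shorter than the calculated value and counts as a hit. The forecast of 2.05 Å for C8-N4 is 0.11 Å longer than the calculated value and counts as a hit.

How far has each bond come? A word on definitions: bond orders are Wiberg bond orders in the IAO basis and charges are IAO charges, at B3LYP-D3(BJ)/def2-SVP. For the hydrogen, H9-O2 has covered 49% of the way to its product bond order at the transition state, and H9-C9 has covered 50% of the way to its product bond order. In the calculation, H9-C9 and H9-O2 are about equally far along at the transition state. For the nitrogen, C8-N4 has covered 44% of the way to its product bond order at the transition state. Concerning the sequence, the blind forecast that H9-O2 would be further along than C8-N4 at the transition state stays open: the calculation does not settle it. Where on the path does all this lie? By the computed bond orders, the saddle point is central.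

What moves at the top? The vibrational analysis shows a single imaginary frequency of 1182i cm-1. Within that mode, of the stretching of the three forming and breaking bonds in the imaginary mode, H9-O2 makes up 51%, and of the stretching of the three forming and breaking bonds in the imaginary mode, C8-N4 makes up 0%.

Now the energies. The convention: what follows is electronic energy with zero-point energy at ωB97M-V/def2-TZVP on geometries from B3LYP-D3(BJ)/def2-SVP in the gas phase wherever nothing else is named, with each barrier counted from the reactant at its lowest located minimum. Where does the step end? The two sides are linked by a 0.0 kcal/mol reaction energy in electronic energy with zero-point energy between the separate, relaxed molecules of the two sides at ωB97M-V/def2-TZVP//B3LYP-D3(BJ)/def2-SVP in the gas phase. How high is the climb? The calculation gives a barrier in electronic energy with zero-point energy above the reactant at its lowest located minimum at ωB97M-V/def2-TZVP//B3LYP-D3(BJ)/def2-SVP in the gas phase that comes to 19.9 kcal/mol. As to that height, the blind forecast of 24.0 kcal/mol for the barrier in electronic energy with zero-point energy above the reactant at its lowest located minimum at ωB97M-V/def2-TZVP//B3LYP-D3(BJ)/def2-SVP in the gas phase lies 4.1 kcal/mol over the calculated value.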